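The lactone `C[C@H:6]1[O:4][C:7](=O)[CH2:5][CH:8]=[C:3]1Br` is a six-membered ring that contains one oxygen, O4, and five carbons. C6 carries a methyl group and one hydrogen and is bonded to O4. C7 is the carbonyl carbon of the ring ester, joined to O4 on one side and to the methylene carbon C5 on the other. C5 is bonded to C8, and C8 is double-bonded to C3, which carries the bromine and closes the ring through its bond to C6. The reaction as drawn is `C[C@H:6]1[O:4][C:7](=O)[CH2:5][CH:8]=[C:3]1Br>>C/[CH:6]=[C:3](/Br)[CH:8]=[CH2:5].O=[C:7]=[O:4]`.

Set the two sides of that equation beside each other. The ester unit leaves whole: O4, C7 and the carbonyl oxygen depart as carbon dioxide `O=[C:7]=[O:4]`, so the ring loses the two bonds that tie this unit in place, C5-C7 and C6-O4. What remains is the diene `[CH2:5]=[CH:8]/[C:3](Br)=[CH:6]\C`, an open chain of four carbons, C5, C8, C3 and C6, with the methyl group on the C6 end and the bromine on the inner carbon C3. Every pair of atoms bonded in the products is already bonded in the ring, so the drawn structures show no new connection. Counted in electron pairs, three pairs shift around the ring as drawn. C6 is the one stereocentre of the lactone; it ends as a carbon of a double bond, and the drawn diene places the methyl group and the bromine on opposite sides of that bond. C5, a methylene group in the ring, ends as the terminal methylene group of the chain. How high is the saddle point on the way to these two fragments?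

No structure was relaxed in a solvent: each number there rests on single points at the gas-phase geometries and is set against the gas phase; energies are electronic, at B3LYP-D3(BJ)/def2-SVP, the barrier counted from the minimum at the reactant end of the path; 0.5 kcal/mol or less counts as about the same. For this ring opening the calculation finds a barrier of 45.1 kcal/mol in the gas phase. In the conductor-like model acetonitrile lowers the barrier by 2.2 kcal/mol and toluene lowers it by 1.1 kcal/mol. In SMD acetonitrile lowers the barrier by 1.9 kcal/mol and toluene lowers it by 0.8 kcal/mol. For each solvent the two continuum models, the conductor-like one and SMD, give barriers within 0.5 kcal/mol of each other. The charges are IAO charges. O4 is the ring oxygen, C7 the carbonyl carbon, C5 the ring methylene carbon, C8 and C3 the two carbons of the ring double bond, with the bromine on C3, and C6 the carbon bearing the methyl group; C5-C7 and C6-O4 break, C5-C8, C3-C6 and O4-C7 each rise to a double bond, and C8-C3 drops to a single bond. At the transition state the labelled atoms bear about as much charge, signs aside, as at the reactant end of the path. Take 100 steps computed alike whose labelled atoms bear about as much charge, signs aside, at the transition state: acetonitrile in the conductor-like model lowers the barrier in 51 of them, leaves it about the same in 33 and raises it in 16; this step is among the 51 with the lower barrier; in SMD acetonitrile lowers this step's barrier.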